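What stands on or next to the reacting atoms? The drawing has to answer that before anything else: `CCC(=O)/[C:2]([CH:4]=[CH2:3])=[CH:7]/[C:6](C)=[C:8]=O>>CCC(=O)[C:2]1=[CH:4][CH2:3][C:8](=O)[C:6](C)=[CH:7]1`. C3 is the methylene end of a vinyl group, and C4, the other carbon of that group, is attached to C2. C2 also carries a ketone group, whose carbonyl carbon bears an ethyl group, and it is double-bonded to C7. C7 bears one hydrogen and is attached to C6, which bears a methyl group and is double-bonded to C8. C8 is the ketene carbon, with the oxygen on it. So the methyl group stands next to one reacting end, C8, and the ketone group stands two bonds from the other, C3.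

As drawn, from left to right, this step is a six-electron ring closure of a dienylketene to a cyclohexa-2,4-dienone.

Which bonds have to change? C8-C3 forms. C8-C6 drops to a single bond, C7-C2 drops to a single bond and C4-C3 drops to a single bond. C6-C7 rises to a double bond and C2-C4 rises to a double bond. The product holds a ring of six carbon atoms, with the ketone group on C2 outside it.

What can the drawing leave open? How high the barrier stands, and how far that number differs from level to level. Both questions start from where the geometries came from. The saddle point and the minima on both sides were optimised at B3LYP-D3(BJ)/def2-SVP in gas phase, and every other level here is a single point on those geometries. What follows is electronic energy at B3LYP-D3(BJ)/def2-SVP in the gas phase wherever nothing else is named, with each barrier counted from the minimum at the reactant end of the path.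

Four other levels are on hand, and the shifts come before the barriers. What does going to B3LYP/6-31G(d) do to the barrier? Set against B3LYP-D3(BJ)/def2-SVP, B3LYP/6-31G(d)//B3LYP-D3(BJ)/def2-SVP moves the barrier, counted from the minimum at the reactant end of the path, by 0.3 kcal/mol, which counts as about the same, both in electronic energy in the gas phase. And going to M06-2X/def2-TZVP? Set against B3LYP-D3(BJ)/def2-SVP, M06-2X/def2-TZVP//B3LYP-D3(BJ)/def2-SVP raises the barrier, counted from the minimum at the reactant end of the path, by 3.5 kcal/mol, both in electronic energy in the gas phase. What of PBE0-D3(BJ)/def2-TZVP? Set against B3LYP-D3(BJ)/def2-SVP, PBE0-D3(BJ)/def2-TZVP//B3LYP-D3(BJ)/def2-SVP moves the barrier, counted from the minimum at the reactant end of the path, by 0.4 kcal/mol, which counts as about the same, both in electronic energy in the gas phase. That leaves ωB97X-D/6-311+G(d,p). Set against B3LYP-D3(BJ)/def2-SVP, ωB97X-D/6-311+G(d,p)//B3LYP-D3(BJ)/def2-SVP raises the barrier, counted from the minimum at the reactant end of the path, by 3.4 kcal/mol, both in electronic energy in the gas phase.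

A shift still leaves open the number itself, so the barriers have to be asked for one at a time, in the same sequence. The calculation gives the path a 5.5 kcal/mol barrier at B3LYP-D3(BJ)/def2-SVP in the gas phase, in electronic energy, above the minimum at the reactant end of the path. Next comes a 5.8 kcal/mol barrier at B3LYP/6-31G(d)//B3LYP-D3(BJ)/def2-SVP in the gas phase, in electronic energy, above the minimum at the reactant end of the path. The sequence goes on with a 9.0 kcal/mol barrier at M06-2X/def2-TZVP//B3LYP-D3(BJ)/def2-SVP in the gas phase, in electronic energy, above the minimum at the reactant end of the path. Then the same saddle point carries a 5.1 kcal/mol barrier at PBE0-D3(BJ)/def2-TZVP//B3LYP-D3(BJ)/def2-SVP in the gas phase, in electronic energy, above the minimum at the reactant end of the path. The last entry is an 8.9 kcal/mol barrier at ωB97X-D/6-311+G(d,p)//B3LYP-D3(BJ)/def2-SVP in the gas phase, in electronic energy, above the minimum at the reactant end of the path.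

One question remains: what separates the two ends of the path in energy? The step from dienylketene to ring carries a -32.4 kcal/mol reaction energy at B3LYP-D3(BJ)/def2-SVP in the gas phase, in electronic energy, between the minima at the two ends of the path. Next stands a -32.6 kcal/mol reaction energy at B3LYP/6-31G(d)//B3LYP-D3(BJ)/def2-SVP in the gas phase, in electronic energy, between the minima at the two ends of the path. The same two minima then show a -31.4 kcal/mol reaction energy at M06-2X/def2-TZVP//B3LYP-D3(BJ)/def2-SVP in the gas phase, in electronic energy, between the minima at the two ends of the path. After that comes a -34.4 kcal/mol reaction energy at PBE0-D3(BJ)/def2-TZVP//B3LYP-D3(BJ)/def2-SVP in the gas phase, in electronic energy, between the minima at the two ends of the path. The sequence closes with a -33.5 kcal/mol reaction energy at ωB97X-D/6-311+G(d,p)//B3LYP-D3(BJ)/def2-SVP in the gas phase, in electronic energy, between the minima at the two ends of the path.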